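Question: describe the elementary step `O[C:5](O)=[O:7].O[C:9]1([OH:6])C[CH2:3]1>>O[C:5](O)([OH:7])[CH2:3]C[C:9](O)=[O:6]` from its structures, characterise its transition state, and give its energetics.

How does a three-membered carbon ring open onto a carbonyl carbon while one hydrogen changes oxygens, and how far has each of these changes come at the saddle point?

Read the structures. The reactant `O[C:9]1([OH:6])C[CH2:3]1` is a cyclopropane. Its ring carbon C9 bears two hydroxyl groups, one of them O6-H6, and C9 is bonded in the ring to the methylene carbon C3. The reactant `O[C:5](O)=[O:7]` has a carbon C5 that carries two hydroxyl groups and the doubly bonded oxygen O7. In the product `O[C:5](O)([OH:7])[CH2:3]C[C:9](O)=[O:6]` there is a single open chain. Setting the two sides next to each other gives the list of changes. C5-C3 forms and O7-H6 forms. C3-C9 breaks and O6-H6 breaks. C9-O6 rises to a double bond, so C9 belongs to a carboxylic acid group in the product. C5-O7 drops to a single bond, so C5 carries three hydroxyl groups there. The atoms C5, C3, C9, O6, H6 and O7 close a loop, and at the transition state the reacting atoms form a ring of six atoms.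

Three things remain open. What are the four distances in that ring? Has the hydrogen exchange or the new carbon-carbon bond come further? How high is the barrier in each direction?

The RGD1 data set reports no path followed from this saddle point at a DFT level; it assigned the saddle point to this reaction with a trained classifier. The saddle point and the energies are the set's: electronic energies at B3LYP-D3/TZVP in the gas phase, each side as the set optimised it, each molecule on its own. Ours, at B3LYP-D3(BJ)/def2-SVP on the set's geometries, are the bond orders (Wiberg, IAO basis) and the IAO charges.

The optimised saddle point has C5-C3 at 2.30 Å and O7-H6 at 1.15 Å and C3-C9 at 1.94 Å and O6-H6 at 1.25 Å at the transition state. The hydrogen H6 sits between its two oxygens, and on its two bonds O7-H6 and O6-H6 are about equally far along at the transition state. In shares of change, O7-H6 has made 60% of its change in bond order at the transition state, and O6-H6 has made 60% of its change in bond order. Next comes the new carbon-carbon bond, where C5-C3 has made 33% of its change in bond order. Set beside the hydrogen exchange, O7-H6 is further along than C5-C3 at the transition state. For the ring bond that opens, C3-C9 has made 54% of its change in bond order at the transition state. Over the whole set, on average the four forming and breaking bonds stand at 52% of their change in bond order, and the saddle point is central. The spread among the bonds is expressed by a synchronicity of 0.88 at the transition state.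

Now the energies. The calculation gives a barrier above the separate reactants that comes to 22.7 kcal/mol. Comparing the two sides yields a reaction energy of -48.3 kcal/mol. The way back from the open chain faces a 71.0 kcal/mol reverse barrier above the product. A second calculation, at the more reliable ωB97M-V/def2-TZVP//B3LYP-D3(BJ)/def2-SVP and with each molecule at its lowest located minimum, gives this step a forward barrier of 38.5 kcal/mol.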